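The ethoxycarbonyl member starts from `CCOC(=O)[C:7]1=[C:8](C)[CH2:1][O:4][C:2](=O)[CH2:5]1` and the fluoro member from `C[C:8]1=[C:7](F)[CH2:5][C:2](=O)[O:4][CH2:1]1`. Each is a six-membered lactone. In both, a methyl group sits on C8, C2 is the carbonyl carbon, and the ring double bond joins C7 to C8. The single difference is the group on C7: an ethoxycarbonyl group in one member, a fluorine atom in the other. C7 stands next to C5, and C5 is the carbon whose bond to C2 breaks.

What happens in the step? C5-C2 breaks and C1-O4 breaks in the same step, carbon dioxide leaves, and a diene stays behind with C7 and C8 at its centre. For the ethoxycarbonyl member this is `CCOC(=O)[C:7]1=[C:8](C)[CH2:1][O:4][C:2](=O)[CH2:5]1>>CCOC(=O)[C:7]([C:8](C)=[CH2:1])=[CH2:5].O=[C:2]=[O:4]`. The group on C7 ends up on an inner carbon of the diene.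

What should a group in that position do? The forecaster reasoned that the ester group would stabilise the growing diene. It expected the same group to take up electron density gathering on C5. Fluorine should give the diene little help and should cost energy at C7. The forecaster concluded that the ethoxycarbonyl member would have the lower barrier, and it guessed how wide the gap would be.

Now the barriers. The level is ωB97M-V/def2-TZVP//B3LYP-D3(BJ)/def2-SVP in the gas phase and the energies are given in electronic energy, unless something else is named; a barrier is counted from the reactant at its lowest located minimum. The blind forecast that the ethoxycarbonyl member would have the lower barrier does not hold: the barrier in electronic energy above the reactant at its lowest located minimum at ωB97M-V/def2-TZVP//B3LYP-D3(BJ)/def2-SVP in the gas phase for the ethoxycarbonyl member, 50.5 kcal/mol, is higher than that for the fluoro member, 43.4 kcal/mol. On the size of the gap, the blind forecast of 3.0 kcal/mol for the gap by which the ethoxycarbonyl member would lie below the other, both barriers taken in electronic energy above the reactant at its lowest located minimum at ωB97M-V/def2-TZVP//B3LYP-D3(BJ)/def2-SVP in the gas phase, came out 10.1 kcal/mol too large. In the calculation, the barrier in electronic energy above the reactant at its lowest located minimum at ωB97M-V/def2-TZVP//B3LYP-D3(BJ)/def2-SVP in the gas phase of the ethoxycarbonyl member lies 7.1 kcal/mol above that of the fluoro member.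

How do the two transition states compare? The bond orders are of Wiberg's kind, in the IAO basis and the charges are IAO charges, at B3LYP-D3(BJ)/def2-SVP. The bond to ask about is C5-C2, next to the changed group, and then C1-O4. The two members are about the same in the C5-C2 distance, the C1-O4 distance, the charge on C1 and the charge on C2, all at the transition state. Within each member the two breaking bonds can be set against each other. At the transition state of the ethoxycarbonyl member, C1-O4 is further along than C5-C2, and at the transition state of the fluoro member, C1-O4 is further along than C5-C2. On the path as a whole, the transition state is central in both members.

Where does each step end? Both end at the diene and carbon dioxide as separate molecules. The reaction energy in electronic energy between the separate, relaxed molecules of the two sides at ωB97M-V/def2-TZVP//B3LYP-D3(BJ)/def2-SVP in the gas phase for the ethoxycarbonyl member, 5.7 kcal/mol, is higher than that for the fluoro member, 0.7 kcal/mol. The method that gave the geometries has a barrier pair of its own, and the barrier in electronic energy above the reactant at its lowest located minimum at B3LYP-D3(BJ)/def2-SVP in the gas phase for the ethoxycarbonyl member, 44.7 kcal/mol, is higher than that for the fluoro member, 38.5 kcal/mol.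

Two atoms remain to be looked at, O4 and C5. The calculation has a charge of -0.42 e on O4 at the transition state of the ethoxycarbonyl member beside a charge of -0.44 e on O4 at the transition state of the fluoro member. C5 stands next to the changed group. The charge on C5 at the transition state of the fluoro member, -0.35 e, is more negative than that at the transition state of the ethoxycarbonyl member, -0.30 e.

Does the charge on C5 go along with the barrier here? In this pair the lower barrier in electronic energy above the reactant at its lowest located minimum at ωB97M-V/def2-TZVP//B3LYP-D3(BJ)/def2-SVP in the gas phase goes with the more negative charge on C5 at the transition state.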